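`O=C[C:5]([CH:2]=[CH2:6])=[CH2:8].C[C:4](c1ccccc1)=[S:3]>>C[C@:4]1(c2ccccc2)[CH2:6][CH:2]=[C:5](C=O)[CH2:8][S:3]1`

`N#C[C:5]([CH:2]=[CH2:6])=[CH2:8].C[C:4](c1ccccc1)=[S:3]>>C[C@@:4]1(c2ccccc2)[CH2:6][CH:2]=[C:5](C#N)[CH2:8][S:3]1`

As drawn, from left to right, either reaction is a hetero-Diels-Alder reaction of a diene with a thiocarbonyl compound.

The two structures differ at a single place: the group on C5 of the diene, a formyl group in the formyl member and a cyano group in the cyano member. Everything else is shared. Each diene is a chain of four carbons, with C8 and C6 as its terminal methylene carbons and C5 and C2 as its inner carbons. C8 is double-bonded to C5, C6 is double-bonded to C2, and a single bond joins C5 and C2. C2 carries a hydrogen, and C5 carries the varied group. The partner in both members is the same thiocarbonyl compound: C4 carries a methyl group and a phenyl ring and is double-bonded to S3.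

In both members two bonds form: C6-C4 and C8-S3. One end of the diene attaches to the carbon of the partner, and the other end attaches to its sulfur. C4-S3 drops to a single bond. C5-C8 drops to a single bond, and C6-C2 drops to a single bond as well. C2-C5 rises to a double bond. The varied group stands on C5, an atom that forms no new bond, and C5 is the direct neighbour of C8, which takes the new bond to S3.

Each product is a six-membered ring of S3, C8, C5, C2, C6 and C4, with one sulfur and five carbons. The formyl or cyano group stays on C5, and C4 keeps its methyl group and phenyl ring.

Each structure is optimised at B3LYP-D3(BJ)/def2-SVP, and the harmonic frequencies are computed on it at the same level; the level and the medium stay the same throughout: B3LYP-D3(BJ)/def2-SVP, in the gas phase; a barrier means, for both members, the height above the separated molecules; gaps of 1.0 kcal/mol or less are left uncalled; to get the zero-point-corrected energy, the harmonic vibrations' zero-point energy is added to the electronic energy.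

In electronic energy one finds a barrier of 2.6 kcal/mol for the formyl member and of 5.0 kcal/mol for the cyano member; the gap is 2.4 kcal/mol, and the lower barrier is the formyl member's.

For the formyl member the barrier in the zero-point-corrected energy is 3.7 kcal/mol, for the cyano member it is 6.2 kcal/mol: the two lie 2.5 kcal/mol apart, and the formyl member has the lower barrier.

The formyl member's barrier moves by +1.1 kcal/mol from electronic energy to the zero-point-corrected energy, the cyano member's by +1.2 kcal/mol; the gap, the cyano member's barrier less the formyl member's, goes from +2.4 kcal/mol to +2.5 kcal/mol: a move of 0.1 kcal/mol.

Across 80 counted pairs of 107 reactions in this class, the median size of a barrier's move is 1.3 kcal/mol, that of a gap's move 0.1 kcal/mol; 0.3 kcal/mol or less is the move of eight gaps in ten; 57 of the pairs have a gap that is called in electronic energy: in the zero-point-corrected energy the order is kept in 57 of these, turned round in none and too close to call in none; the class's count takes in this pair too.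

When a further pair of the class is taken up, the estimate of the gap in the zero-point-corrected energy is the gap in electronic energy, to within 0.3 kcal/mol in eight cases of ten; a single barrier is another matter: its median move, 1.3 kcal/mol, is at least twice the gap's, 0.1 kcal/mol; none of these numbers says how accurate the harmonic treatment is.

The gap of this pair moves by 0.1 kcal/mol, which lies within the 0.3 kcal/mol that covers eight cases of ten; the formyl member has the lower barrier in electronic energy and in the zero-point-corrected energy alike: the order holds.

How often such an estimate holds was counted on some computed cases of the class; for further cases it may hold less often.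

Outside that comparison, on the same geometries, the more reliable ωB97M-V/def2-TZVP gives electronic barriers of 10.3 kcal/mol for the formyl member and 12.4 kcal/mol for the cyano member.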